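`C[C:8]1=[C:3](C)[CH:9](O)[C:2]1=O`

One bond has to break and none has to be made: C9-C2 breaks, and this opens the carbon ring of `C[C:8]1=[C:3](C)[CH:9](O)[C:2]1=O`. The other changes lie in the bonds around it. C9-C3 rises to a double bond, C3-C8 drops to a single bond, and C2-C8 rises to a double bond. In the reactant C9 carries the hydroxyl group and a hydrogen, C2 is the carbonyl carbon, and C3 and C8 each bear a methyl group. The drawn ring has four members. Once it is opened, C2 is doubly bonded both to its oxygen and to C8, and the hydroxyl-bearing C9 has become the end of an open chain, as drawn in `C[C:8](=[C:2]=O)/[C:3](C)=[CH:9]/O`. At the saddle point the reacting atoms form a ring of four atoms, made up of C9, C2, C8 and C3.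

The saddle point and the minima on both sides of it were optimised at B3LYP-D3(BJ)/def2-SVP, and every other level enters as a single point on those structures. Two questions are open. How high is the barrier to this ring opening at the level of the geometries? How many kilocalories per mole does the number move when the level is changed and the structures are kept?

A convention comes before the energies: barriers are counted from the minimum at the reactant end of the path; unless something else is named they are given in electronic energy, in the gas phase, at B3LYP-D3(BJ)/def2-SVP. For the opening of C9-C2 the calculation finds a 24.0 kcal/mol barrier in electronic energy above the minimum at the reactant end of the path at B3LYP-D3(BJ)/def2-SVP in the gas phase. With the dispersion term left out of the name of the level, the result is a 24.5 kcal/mol barrier in electronic energy above the minimum at the reactant end of the path at B3LYP/def2-SVP//B3LYP-D3(BJ)/def2-SVP in the gas phase. The next level in the series yields a 27.3 kcal/mol barrier in electronic energy above the minimum at the reactant end of the path at M06-2X/def2-TZVP//B3LYP-D3(BJ)/def2-SVP in the gas phase. The final level of the series returns a 28.3 kcal/mol barrier in electronic energy above the minimum at the reactant end of the path at ωB97M-V/def2-TZVP//B3LYP-D3(BJ)/def2-SVP in the gas phase.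

The reaction energies are taken in the same order. The ring opening comes with a 2.1 kcal/mol reaction energy in electronic energy between the minima at the two ends of the path at B3LYP-D3(BJ)/def2-SVP in the gas phase. Next stands a 2.8 kcal/mol reaction energy in electronic energy between the minima at the two ends of the path at B3LYP/def2-SVP//B3LYP-D3(BJ)/def2-SVP in the gas phase. Then comes a 2.7 kcal/mol reaction energy in electronic energy between the minima at the two ends of the path at M06-2X/def2-TZVP//B3LYP-D3(BJ)/def2-SVP in the gas phase, and after it a 5.3 kcal/mol reaction energy in electronic energy between the minima at the two ends of the path at ωB97M-V/def2-TZVP//B3LYP-D3(BJ)/def2-SVP in the gas phase.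

What remains is the shift of each barrier against the level of the geometries. In electronic energy in the gas phase, the change from B3LYP-D3(BJ)/def2-SVP to B3LYP/def2-SVP//B3LYP-D3(BJ)/def2-SVP moves the barrier, counted from the minimum at the reactant end of the path, by 0.5 kcal/mol, which counts as about the same. In electronic energy in the gas phase, the change from B3LYP-D3(BJ)/def2-SVP to M06-2X/def2-TZVP//B3LYP-D3(BJ)/def2-SVP raises the barrier, counted from the minimum at the reactant end of the path, by 3.4 kcal/mol. In electronic energy in the gas phase, the change from B3LYP-D3(BJ)/def2-SVP to ωB97M-V/def2-TZVP//B3LYP-D3(BJ)/def2-SVP raises the barrier, counted from the minimum at the reactant end of the path, by 4.3 kcal/mol.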